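What happens to the barrier and the transition state of the ring-forming reaction between a trifluoromethyl diene and an aldehyde when the pentafluorophenyl group on the aldehyde is exchanged for a dimethylcarbamoyl group?

The structures come first. The diene is `FC(F)(F)/[CH:6]=[CH:5]/[CH:3]=[CH2:8]` in both members, and its two ends are C8, a bare methylene end, and C6, which bears the trifluoromethyl group. The pentafluorophenyl member takes the aldehyde `Fc1c(F)c(F)c(C[CH:7]=[O:4])c(F)c1F`, and the dimethylcarbamoyl member takes the aldehyde `CN(C)C(=O)C[CH:7]=[O:4]`. The reaction of the pentafluorophenyl member, as drawn, is `FC(F)(F)/[CH:6]=[CH:5]/[CH:3]=[CH2:8].Fc1c(F)c(F)c(C[CH:7]=[O:4])c(F)c1F>>Fc1c(F)c(F)c(C[C@H:7]2[CH2:8][CH:3]=[CH:5][C@@H:6](C(F)(F)F)[O:4]2)c(F)c1F`. Two bonds form, C8-C7 and C6-O4, and a six-membered ring closes. C7-O4 drops to a single bond, C8-C3 and C5-C6 drop to single bonds, and C3-C5 rises to a double bond. The exchanged group stands on none of these atoms: it hangs on the methylene bonded to C7, with one atom between it and the reacting carbon.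

The forecaster reasoned that the trifluoromethyl group would make the diene electron-poor and that the barrier would depend heavily on how electrophilic C7 is. It reasoned that the pentafluorophenyl ring would pull density from the methylene and make C7 more electrophilic. The forecaster thought that an amide carbonyl would pull more weakly, since the nitrogen lone pair would feed electrons back into it. It expected the fluorinated ring to pick up contacts with the diene that a small amide could not match. The forecaster concluded that the pentafluorophenyl member would have the lower barrier by a clear margin.

What follows is electronic energy at ωB97M-V/def2-TZVP on geometries from B3LYP-D3(BJ)/def2-SVP in the gas phase, with each barrier counted from the separated molecules, wherever nothing else is named. The blind forecast that the pentafluorophenyl member would have the lower barrier does not hold: the barrier in electronic energy above the separated molecules at ωB97M-V/def2-TZVP//B3LYP-D3(BJ)/def2-SVP in the gas phase for the dimethylcarbamoyl member, 23.5 kcal/mol, is lower than that for the pentafluorophenyl member, 25.2 kcal/mol. As to the size of the gap, the blind forecast of 1.5 kcal/mol for the gap by which the pentafluorophenyl member would lie below the other, both barriers taken in electronic energy above the separated molecules at ωB97M-V/def2-TZVP//B3LYP-D3(BJ)/def2-SVP in the gas phase, came out 3.2 kcal/mol too large. Across the exchange of groups, the barrier in electronic energy above the separated molecules at ωB97M-V/def2-TZVP//B3LYP-D3(BJ)/def2-SVP in the gas phase of the pentafluorophenyl member lies 1.7 kcal/mol above that of the dimethylcarbamoyl member.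

Both members pass through an endo transition state in which the reacting atoms form a ring of six atoms. For these two structures, by bond order is meant the Wiberg bond order in the IAO basis, by charge the IAO charge, at B3LYP-D3(BJ)/def2-SVP. The transition state is central in both members. The exchanged group stands near C7, and the new bond at that carbon is C8-C7; then comes C6-O4, at the oxygen of the same carbonyl. The two members are about the same in the share of its change in bond order that C8-C7 has made, the share of its change in bond order that C6-O4 has made, the charge on C8, the charge on C6 and the charge on C7, all at the transition state. Of the two new bonds, at the transition state of the dimethylcarbamoyl member, C6-O4 is less advanced than C8-C7. That leaves the carbonyl oxygen, and here the charge on O4 at the transition state of the pentafluorophenyl member, -0.44 e, is more positive than that at the transition state of the dimethylcarbamoyl member, -0.47 e.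

For the end of the step, the reaction energy in electronic energy between the separate, relaxed molecules of the two sides at ωB97M-V/def2-TZVP//B3LYP-D3(BJ)/def2-SVP in the gas phase for the dimethylcarbamoyl member, -29.5 kcal/mol, and that for the pentafluorophenyl member, -29.3 kcal/mol, are about the same. Last comes the pair of barriers from the method that gave the geometries: the barrier in electronic energy above the separated molecules at B3LYP-D3(BJ)/def2-SVP in the gas phase for the pentafluorophenyl member, 17.6 kcal/mol, is higher than that for the dimethylcarbamoyl member, 15.9 kcal/mol.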